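Two molecules, `Cl[C:3]#[N+:1][O-:4]` and `CC(C)OC(=O)[CH:8]=[CH2:9]`, can join in two ways, and the fork lies in which end meets which carbon. As drawn, C3 carries the chlorine and is triply bonded to N1, N1 carries the formal positive charge, and O4 carries the formal negative charge. C3 and O4 are the two ends of this chain of three atoms. In the partner, C8 carries the ester group and C9 is a methylene end. Two ends can meet two carbons in two ways, so two products can be drawn, each with a ring of five atoms.

On the substituted carbon at carbon path, C3-C8 and O4-C9 form: `Cl[C:3]#[N+:1][O-:4].CC(C)OC(=O)[CH:8]=[CH2:9]>>CC(C)OC(=O)[C@H:8]1[C:3](Cl)=[N:1][O:4][CH2:9]1`. On the substituted carbon at oxygen path, C3-C9 and O4-C8 form: `Cl[C:3]#[N+:1][O-:4].CC(C)OC(=O)[CH:8]=[CH2:9]>>CC(C)OC(=O)[C@H:8]1[O:4][N:1]=[C:3](Cl)[CH2:9]1`. In both, C8-C9 drops to a single bond and C3-N1 drops from a triple to a double bond. The ester-bearing carbon ends up joined to C3 in one product and to O4 in the other.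

What has to be known? How far has each new bond come at each transition state? How high does each path reach from the shared starting point? And do the two products differ in energy?

The drawings give the atoms that join; the degree of joining at a saddle point has to come from the calculation, and a measure must be fixed for it: by bond order is meant the Wiberg bond order in the IAO basis, at B3LYP-D3(BJ)/def2-SVP. Both transition states have the ester carbonyl group s-cis to the C8-C9 double bond, with the reacting atoms in a ring of five atoms.

Take the substituted carbon at carbon path. Its optimised saddle point has lengths of 2.32 Å for C3-C8 and 2.28 Å for O4-C9 at the transition state of the substituted carbon at carbon path. The bond orders come next: C3-C8 has covered 23% of the way to its product bond order, and O4-C9 has covered 24% of the way to its product bond order.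

The rival saddle point must pass the same two checks. In the calculation it has lengths of 2.25 Å for C3-C9 and 2.48 Å for O4-C8 at the transition state of the substituted carbon at oxygen path. The bond orders again stand beside the distances: C3-C9 has covered 25% of the way to its product bond order, and O4-C8 has covered 17% of the way to its product bond order.

Heights are the next matter, and they mean nothing until their zero and method are named: barriers are counted from the separated molecules; unless something else is named they are given in electronic energy, in the gas phase, at ωB97M-V/def2-TZVP//B3LYP-D3(BJ)/def2-SVP. How far apart are the two paths? Going from the substituted carbon at oxygen path to the substituted carbon at carbon path raises the barrier in electronic energy above the separated molecules at ωB97M-V/def2-TZVP//B3LYP-D3(BJ)/def2-SVP in the gas phase by 1.2 kcal/mol, from 6.1 kcal/mol to 7.3 kcal/mol. With both heights in view, the substituted carbon at oxygen path is favoured over the substituted carbon at carbon path, of the paths computed.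

A sceptic then asks what goes with that gap. Do the products differ? For the two sides of each reaction, the reaction energy in electronic energy between the separate, relaxed molecules of the two sides at ωB97M-V/def2-TZVP//B3LYP-D3(BJ)/def2-SVP in the gas phase on the substituted carbon at oxygen path, -58.2 kcal/mol, and that on the substituted carbon at carbon path, -57.6 kcal/mol, are about the same.

Where do the saddle points sit along their paths? In the calculation, the transition state is early in both paths. Does one new bond run in front on the substituted carbon at carbon path? Here O4-C9 and C3-C8 are about equally far along at the transition state of the substituted carbon at carbon path.

One check remains: how far does the gap hang on the method? The substituted carbon at carbon path has a barrier on the substituted carbon at carbon path of 2.1 kcal/mol in electronic energy above the separated molecules at B3LYP-D3(BJ)/def2-SVP in the gas phase. The substituted carbon at oxygen path has a barrier on the substituted carbon at oxygen path of 1.1 kcal/mol in electronic energy above the separated molecules at B3LYP-D3(BJ)/def2-SVP in the gas phase.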